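Notes to self on a proton shift inside an aziridine. Reading the drawing first: `C[C@H]1N[C@H]1[C@@H]1[NH:4][CH2:9]1` holds two three-membered rings, each made of one nitrogen and two carbons, joined to each other by a carbon-carbon bond. One ring carries a methyl group on the carbon away from the junction. The other ring is where things happen. In it, N4 bears one hydrogen and is bonded directly to C9, a ring methylene carbon with no substituent besides its hydrogens. The third atom of that ring is the carbon that links to the methyl-bearing ring.

The step as drawn is `C[C@H]1N[C@H]1[C@@H]1[NH:4][CH2:9]1>>C[C@H]1N[C@H]1[C@@H]1[NH2+:4][CH-:9]1`. H9 starts on C9 and ends on the neighbouring N4. Two bonds change: C9-H9 breaks and N4-H9 forms. In the product `C[C@H]1N[C@H]1[C@@H]1[NH2+:4][CH-:9]1`, N4 carries two hydrogens and a formal positive charge, and C9 keeps one hydrogen and a formal negative charge, with the two charged atoms still bonded to each other in the ring. Nothing else in the skeleton is redrawn. N4 and C9 are adjacent, so at the saddle point the reacting atoms N4, H9 and C9 form a ring of three atoms.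

The saddle point and the minima on both sides were optimised at B3LYP-D3(BJ)/def2-SVP; the other levels are single points on those geometries. Convention for the energies below: unless something else is named, an energy here is an electronic energy at B3LYP-D3(BJ)/def2-SVP in the gas phase, and a barrier is counted from the minimum at the reactant end of the path.

Questions to carry along. How high is the climb for moving H9 across one bond? How does that number respond when the level changes while the geometries stay as they are? Does each of the three other levels push it the same way?

Shifts come ahead of the absolute values, starting with the same basis set. According to the calculation, set against B3LYP-D3(BJ)/def2-SVP, B3LYP/def2-SVP//B3LYP-D3(BJ)/def2-SVP moves the barrier, counted from the minimum at the reactant end of the path, by 0.4 kcal/mol, which counts as about the same, both in electronic energy in the gas phase. Going on to the triple-zeta single points, the calculation gives that set against B3LYP-D3(BJ)/def2-SVP, M06-2X/def2-TZVP//B3LYP-D3(BJ)/def2-SVP raises the barrier, counted from the minimum at the reactant end of the path, by 1.6 kcal/mol, both in electronic energy in the gas phase. For the remaining level, the calculation gives that set against B3LYP-D3(BJ)/def2-SVP, ωB97M-V/def2-TZVP//B3LYP-D3(BJ)/def2-SVP moves the barrier, counted from the minimum at the reactant end of the path, by 0.9 kcal/mol, which counts as about the same, both in electronic energy in the gas phase.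

Now the barriers themselves, levels in the same order. By the calculation, the barrier in electronic energy above the minimum at the reactant end of the path in the gas phase, always with the saddle point and the minima on both sides as optimised at B3LYP-D3(BJ)/def2-SVP, comes to 69.9 kcal/mol at B3LYP-D3(BJ)/def2-SVP, 70.4 kcal/mol at B3LYP/def2-SVP, 71.5 kcal/mol at M06-2X/def2-TZVP and 69.0 kcal/mol at ωB97M-V/def2-TZVP.

Reaction energies get their own paragraph, again in that order. The geometry's own level gives a 57.1 kcal/mol reaction energy in electronic energy between the minima at the two ends of the path at B3LYP-D3(BJ)/def2-SVP in the gas phase. Next the calculation gives a 57.5 kcal/mol reaction energy in electronic energy between the minima at the two ends of the path at B3LYP/def2-SVP//B3LYP-D3(BJ)/def2-SVP in the gas phase. Then the calculation gives a 56.0 kcal/mol reaction energy in electronic energy between the minima at the two ends of the path at M06-2X/def2-TZVP//B3LYP-D3(BJ)/def2-SVP in the gas phase. The final entry from the calculation is a 54.9 kcal/mol reaction energy in electronic energy between the minima at the two ends of the path at ωB97M-V/def2-TZVP//B3LYP-D3(BJ)/def2-SVP in the gas phase.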